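Exam question: how high is the barrier of the step below, and how far does that barrier differ from level to level at one saddle point?

In `C[C:1](=[CH2:5])[CH-:8][N+:6](c1ccco1)=[CH2:4]>>C[C:1]1=[CH:8][N:6](c2ccco2)[CH2:4][CH2:5]1`, N6 carries the furan ring, bonded through the ring carbon next to the ring oxygen, and stands between the methylene end C4 and C8. C8 is joined to C1, which bears the methyl group and the methylene end C5. As drawn, N6 has a positive formal charge and C8 a negative one. The two methylene ends are the atoms that meet: C4-C5 forms and closes a five-membered ring of C1, C8, N6, C4 and C5. In the same step C8-C1 rises to a double bond, N6-C4 drops to a single bond and C1-C5 drops to a single bond. The product carries no formal charges.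

As drawn, from left to right, this step is a 1,5-electrocyclisation of a C-vinyl azomethine ylide.

The saddle point and the minima on both sides were optimised at B3LYP-D3(BJ)/def2-SVP, and each further level named here is a single point on those geometries. How high is the barrier, and what is the reaction energy?

In this answer, unless the sentence names something else, read every energy as electronic energy at B3LYP-D3(BJ)/def2-SVP in the gas phase and every barrier as measured from the reactant at its lowest located minimum. The calculation gives the closure a barrier that comes to 6.6 kcal/mol in electronic energy above the reactant at its lowest located minimum at B3LYP-D3(BJ)/def2-SVP in the gas phase. For the whole step it finds a -47.8 kcal/mol reaction energy in electronic energy between the reactant and the product, each at its lowest located minimum at B3LYP-D3(BJ)/def2-SVP in the gas phase.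

What comes of changing the basis set alone? The closure now has a barrier that comes to 5.9 kcal/mol in electronic energy above the reactant at its lowest located minimum at B3LYP-D3(BJ)/6-31G(d)//B3LYP-D3(BJ)/def2-SVP in the gas phase. The step carries a -49.0 kcal/mol reaction energy in electronic energy between the reactant and the product, each at its lowest located minimum at B3LYP-D3(BJ)/6-31G(d)//B3LYP-D3(BJ)/def2-SVP in the gas phase. Against the starting level, from B3LYP-D3(BJ)/def2-SVP to B3LYP-D3(BJ)/6-31G(d)//B3LYP-D3(BJ)/def2-SVP the barrier, counted from the reactant at its lowest located minimum, moves by 0.7 kcal/mol: the two values count as about the same; both barriers are in electronic energy in the gas phase.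

Now a second functional, on that same basis set. Here the closure has a barrier that comes to 6.3 kcal/mol in electronic energy above the reactant at its lowest located minimum at M06-2X/6-31G(d)//B3LYP-D3(BJ)/def2-SVP in the gas phase. The step comes with a -54.2 kcal/mol reaction energy in electronic energy between the reactant and the product, each at its lowest located minimum at M06-2X/6-31G(d)//B3LYP-D3(BJ)/def2-SVP in the gas phase. In turn, from B3LYP-D3(BJ)/def2-SVP to M06-2X/6-31G(d)//B3LYP-D3(BJ)/def2-SVP the barrier, counted from the reactant at its lowest located minimum, moves by 0.3 kcal/mol: the two values count as about the same; both barriers are in electronic energy in the gas phase.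

What does that second functional give on the remaining basis set? The closure shows a barrier that comes to 7.7 kcal/mol in electronic energy above the reactant at its lowest located minimum at M06-2X/def2-TZVP//B3LYP-D3(BJ)/def2-SVP in the gas phase. The step has a -50.2 kcal/mol reaction energy in electronic energy between the reactant and the product, each at its lowest located minimum at M06-2X/def2-TZVP//B3LYP-D3(BJ)/def2-SVP in the gas phase. Set beside the starting level, from B3LYP-D3(BJ)/def2-SVP to M06-2X/def2-TZVP//B3LYP-D3(BJ)/def2-SVP the barrier, counted from the reactant at its lowest located minimum, rises by 1.1 kcal/mol; both barriers are in electronic energy in the gas phase.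

A third functional remains, on the basis set of the geometry's own level. With it the closure has a barrier that comes to 5.8 kcal/mol in electronic energy above the reactant at its lowest located minimum at PBE0-D3(BJ)/def2-SVP//B3LYP-D3(BJ)/def2-SVP in the gas phase. The step stands at a -54.3 kcal/mol reaction energy in electronic energy between the reactant and the product, each at its lowest located minimum at PBE0-D3(BJ)/def2-SVP//B3LYP-D3(BJ)/def2-SVP in the gas phase. Finally, from B3LYP-D3(BJ)/def2-SVP to PBE0-D3(BJ)/def2-SVP//B3LYP-D3(BJ)/def2-SVP the barrier, counted from the reactant at its lowest located minimum, moves by 0.8 kcal/mol: the two values count as about the same; both barriers are in electronic energy in the gas phase.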